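What sits on the reacting atoms? The step as drawn is `C[c:6]1o[c:4](C)[cH:8][cH:1]1.c1coc(C[CH:3]=[O:7])n1>>C[C@:6]12O[C@:4](C)([CH:8]=[CH:1]1)[O:7][C@H:3]2Cc1ncco1`. C4 and C6 each carry a methyl group and the ring oxygen of the furan, and the ring carbons C8 and C1 stand next to them. C3 is the aldehyde carbon: it carries one hydrogen, the doubly bonded O7 and a methylene link to an oxazole ring. Two bonds form, C6-C3 and C4-O7. C3-O7 drops to a single bond, and C1-C8 rises to a double bond.

As drawn, from left to right, this step is a hetero-Diels-Alder reaction of a diene with a heterodienophile.

What would this cost, judged from the structures alone? The forecaster reasoned that the furan ring would give up a stabilisation of its own. The forecaster reasoned that an aldehyde lacking a conjugating acceptor would be a poor dienophile, and that this would push the barrier up. The forecaster expected the product to lie below the separated molecules. The loss of the ring's stabilisation and of the carbonyl pi bond should offset much of the gain from the two new sigma bonds, and the bicyclic framework should erode that gain further.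

Before any number can be trusted, what exactly is being counted? What follows is electronic energy at ωB97M-V/def2-TZVP on geometries from B3LYP-D3(BJ)/def2-SVP in the gas phase, with each barrier counted from the separated molecules, wherever nothing else is named. On that footing the saddle point stands at a barrier that comes to 20.7 kcal/mol above the separated molecules, in electronic energy at ωB97M-V/def2-TZVP//B3LYP-D3(BJ)/def2-SVP in the gas phase. The blind forecast of 28.0 kcal/mol for the barrier in electronic energy above the separated molecules at ωB97M-V/def2-TZVP//B3LYP-D3(BJ)/def2-SVP in the gas phase turned out 7.3 kcal/mol too high.

But what does a bare electronic energy leave out? Zero-point energy is the vibrational energy that a molecule keeps even at absolute zero. Once it enters the count, the answer is a barrier that comes to 22.5 kcal/mol above the separated molecules, in electronic energy with zero-point energy at ωB97M-V/def2-TZVP//B3LYP-D3(BJ)/def2-SVP in the gas phase. Enthalpy is the next kind to ask about, with a barrier that comes to 21.5 kcal/mol above the separated molecules, in enthalpy at ωB97M-V/def2-TZVP//B3LYP-D3(BJ)/def2-SVP in the gas phase. Free energy brings a barrier that comes to 35.8 kcal/mol above the separated molecules, in free energy (harmonic, 1 atm) at ωB97M-V/def2-TZVP//B3LYP-D3(BJ)/def2-SVP in the gas phase. Is that figure tied to how the low modes are handled? Grimme's treatment of them yields a barrier that comes to 36.6 kcal/mol above the separated molecules, in free energy (low modes after Grimme, 1 atm) at ωB97M-V/def2-TZVP//B3LYP-D3(BJ)/def2-SVP in the gas phase. And the standard state? Here the calculation offers a barrier that comes to 33.9 kcal/mol above the separated molecules, in free energy (harmonic, 1 M) at ωB97M-V/def2-TZVP//B3LYP-D3(BJ)/def2-SVP in the gas phase, and with both changes together stands a barrier that comes to 34.7 kcal/mol above the separated molecules, in free energy (low modes after Grimme, 1 M) at ωB97M-V/def2-TZVP//B3LYP-D3(BJ)/def2-SVP in the gas phase.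

Does the number move when the method changes on the same geometries? The barrier in electronic energy above the separated molecules in the gas phase, always with the saddle point and the minima on both sides as optimised at B3LYP-D3(BJ)/def2-SVP, comes to 19.1 kcal/mol at B3LYP-D3(BJ)/def2-SVP, 23.0 kcal/mol at B3LYP-D3(BJ)/def2-TZVP, 18.5 kcal/mol at M06-2X/6-31G(d), 20.2 kcal/mol at ωB97X-D/def2-SVP and 20.7 kcal/mol at ωB97M-V/def2-TZVP. Taken one at a time against the geometry's own level, the comparisons run as follows. First, set against B3LYP-D3(BJ)/def2-SVP, B3LYP-D3(BJ)/def2-TZVP//B3LYP-D3(BJ)/def2-SVP raises the barrier, counted from the separated molecules, by 3.9 kcal/mol; both barriers are in electronic energy in the gas phase. Next, set against B3LYP-D3(BJ)/def2-SVP, ωB97X-D/def2-SVP//B3LYP-D3(BJ)/def2-SVP raises the barrier, counted from the separated molecules, by 1.1 kcal/mol; both barriers are in electronic energy in the gas phase. Finally, set against B3LYP-D3(BJ)/def2-SVP, M06-2X/6-31G(d)//B3LYP-D3(BJ)/def2-SVP moves the barrier, counted from the separated molecules, by 0.6 kcal/mol: the two values count as about the same; both barriers are in electronic energy in the gas phase.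

How far does a surrounding medium shift it? For the polar medium, at B3LYP-D3(BJ)/def2-SVP, in electronic energy, a conductor-like polarizable continuum model of acetonitrile in place of the gas phase raises the barrier, counted from the separated molecules, by 1.5 kcal/mol, and at B3LYP-D3(BJ)/def2-SVP, in electronic energy, the SMD (solvation model based on density) continuum model of acetonitrile in place of the gas phase raises the barrier, counted from the separated molecules, by 2.2 kcal/mol. For the other medium, at B3LYP-D3(BJ)/def2-SVP, in electronic energy, a conductor-like polarizable continuum model of toluene in place of the gas phase moves the barrier, counted from the separated molecules, by 0.8 kcal/mol: the two values count as about the same. The second model there tells its own story: at B3LYP-D3(BJ)/def2-SVP, in electronic energy, the SMD (solvation model based on density) continuum model of toluene in place of the gas phase raises the barrier, counted from the separated molecules, by 1.6 kcal/mol.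

Where does the step lead? The two sides show a reaction energy that comes to -3.9 kcal/mol between the separate, relaxed molecules of the two sides, in electronic energy at ωB97M-V/def2-TZVP//B3LYP-D3(BJ)/def2-SVP in the gas phase. The blind forecast of -8.0 kcal/mol for the reaction energy in electronic energy between the separate, relaxed molecules of the two sides at ωB97M-V/def2-TZVP//B3LYP-D3(BJ)/def2-SVP in the gas phase turned out 4.1 kcal/mol too low. The path's ends show a reaction energy that comes to 2.7 kcal/mol between the minima at the two ends of the path, in electronic energy at ωB97M-V/def2-TZVP//B3LYP-D3(BJ)/def2-SVP in the gas phase. The geometry's own level reports a reaction energy that comes to 10.6 kcal/mol between the minima at the two ends of the path, in electronic energy at B3LYP-D3(BJ)/def2-SVP in the gas phase. This step's numbers are for its exo transition state, which lies above the endo one.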